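`CO[C:5]1=[CH:9][C@@H:11]2[CH:3]=[CH:2][C@@:4]1(C)[O:1][C:7]2=O>>CO[c:5]1[c:4](C)[cH:2][cH:3][cH:11][cH:9]1.O=[C:7]=[O:1]`

`CO[C:5]1=[CH:9][C@H:11]2[C:7](=O)[O:1][C@:4]1(C(F)(F)F)[CH:2]=[CH:3]2>>O=[C:7]=[O:1].CO[c:5]1[c:4](C(F)(F)F)[cH:2][cH:3][cH:11][cH:9]1`

The two reactions drawn here belong to one class: read from left to right, each is a retro-Diels-Alder loss of carbon dioxide from the bicyclic adduct of a 2-pyrone and an alkyne.

The skeleton stays the same in the methyl member and the trifluoromethyl member: a six-membered carbon ring of C4, C5, C9, C11, C3 and C2, spanned across C4 and C11 by a two-atom bridge of O1 and C7. That bridge is a cyclic ester, with C7 carrying the carbonyl oxygen and O1 tied to C4. The carbon ring holds two drawn double bonds, C3-C2 and C9-C5, and C5 carries a methoxy group. C11 carries one hydrogen.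

In both reactions two bonds break, C11-C7 and C4-O1, and none forms. O1-C7 rises to a double bond, and O1, C7 and the carbonyl oxygen leave as carbon dioxide. In the carbon ring left behind, C11-C3, C11-C9, C2-C4 and C4-C5 gain double-bond character, and the ring ends up as a benzene ring.

The one group that is changed is the group on C4: a methyl group in the methyl member, a trifluoromethyl group in the trifluoromethyl member. It stands directly on an atom that loses a bond: C4 is one end of C4-O1. C4 is also the ring neighbour of C5, the atom with the methoxy group.

Each reaction gives carbon dioxide and a benzene ring with the methoxy group on C5. The methyl member has a methyl group on C4 of that ring, and the trifluoromethyl member has a trifluoromethyl group there.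

Gaps of 1.0 kcal/mol or less are left uncalled; both levels use one set of geometries, optimised at B3LYP-D3(BJ)/def2-SVP; the two barriers have the same kind of zero: the reactant at its lowest located minimum; the kind of energy and the medium stay the same throughout: electronic energy, in the gas phase.

For the methyl member the barrier at B3LYP/def2-SVP is 14.1 kcal/mol, for the trifluoromethyl member it is 17.4 kcal/mol; the methyl member's is the lower by 3.3 kcal/mol.

At B3LYP-D3(BJ)/def2-SVP, the methyl member has a barrier of 13.7 kcal/mol and the trifluoromethyl member one of 17.2 kcal/mol; between the two lies a gap of 3.5 kcal/mol, the methyl member being the lower.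

Going from B3LYP/def2-SVP to B3LYP-D3(BJ)/def2-SVP, the barrier of the methyl member moves by -0.4 kcal/mol, that of the trifluoromethyl member by -0.2 kcal/mol; the trifluoromethyl member's barrier less the methyl member's makes a gap of +3.3 kcal/mol before the change and of +3.5 kcal/mol after, a move of 0.2 kcal/mol.

Across 329 counted pairs of 247 reactions in this class, a single barrier moves by a median of 0.3 kcal/mol, the gap of a pair by a median of 0.1 kcal/mol, signs left aside; eight of ten gaps stay within 0.3 kcal/mol; of the 126 pairs with a called gap at B3LYP/def2-SVP the order is the same at B3LYP-D3(BJ)/def2-SVP for 116, the other way round for none and too close to call for 10; this pair is one of those counted.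

Turning to a further pair of the class, carry the gap over from B3LYP/def2-SVP to B3LYP-D3(BJ)/def2-SVP unchanged and allow 0.3 kcal/mol, which covers eight cases of ten; against a gap's 0.1 kcal/mol, a barrier's own median move is 0.3 kcal/mol: twice as much or more; none of these numbers says how accurate either level is.

The gap of this pair moves by 0.2 kcal/mol, which lies within the 0.3 kcal/mol that covers eight cases of ten; the methyl member has the lower barrier at B3LYP/def2-SVP and at B3LYP-D3(BJ)/def2-SVP alike: the order holds.

How often such an estimate holds was counted on some computed cases of the class; for further cases it may hold less often.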